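On seeing `O=C1N[CH:5]=[C:2]([OH:7])[CH2:9]N1` beside `[H]/[O+:7]=[C-:2]\[CH:5]1NC(=O)N[CH2:9]1`, the forecaster thought of a shift of a saturated carbon from one end of a carbon-carbon double bond to the other. What the drawings show is plain enough. C9 is a methylene carbon of the six-membered ring, bonded to C2, and C2 carries the hydroxyl oxygen O7 and is doubly bonded to C5. C9-C2 breaks and C9-C5 forms. The ring of the product therefore has five members, and C2 stands outside it, attached only to C5 and to O7.

The forecaster reasoned that the carbon left outside the ring would be a carbene with only the hydroxyl oxygen to support it. It reasoned that the cost of turning the enol double bond into this carbene should make up almost all of the climb. In the forecaster's view the reverse step, the collapse of the carbene by an alkyl shift, would need almost no activation. The forecaster concluded that the barrier from the enol side should lie only slightly above the energy of the product. From the small reverse barrier the forecaster inferred that the transition state should be late. It pictured C9 as already close to C5, and it expected the distance to C2 to be that of a bond well on the way to breaking, with the migrating carbon bridging the two centres unevenly.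

The geometry comes first. In the calculation, the path runs in one stage, and the saddle point that links the two minima has a single imaginary frequency of 730i cm-1. The three reacting carbons C9, C2 and C5 form a ring of three atoms there. The old bond starts from a C9-C2 distance of 1.50 Å at the reactant end of the path, and the new one ends at a C9-C5 distance of 1.56 Å at the product end of the path. Between these two limits the optimised saddle point has a C9-C5 distance of 1.97 Å at the transition state. For this new bond, the forecast of 1.68 Å for C9-C5 came out 0.29 Å too short. The bond that is given up is found with a C9-C2 distance of 1.94 Å. The forecast of 2.05 Å for C9-C2 came out 0.11 Å too long, which counts as a hit.

Distances alone say only part of how the bonding is shared out among the three carbons, and bond orders are the second measure; here charges are IAO charges and bond orders are Wiberg bond orders in the IAO basis, at B3LYP-D3(BJ)/def2-SVP. The migrating carbon is tied to its two neighbours by a bond order of 0.48 for C9-C5 at the transition state and a bond order of 0.43 for C9-C2. The two bonds that only change their order can be read at the same point: the analysis yields a bond order of 1.38 for C2-C5 and a bond order of 1.18 for C2-O7. Set against the bond orders of the two minima, C9-C5 has covered 50% of the way to its product bond order, and C9-C2 has covered 58% of the way to its product bond order. As a mean, the two forming and breaking bonds have made 54% of their change in bond order on average, and the same analysis returns a synchronicity of 0.92 at the transition state. On the position of the saddle point along the path, the blind forecast that the transition state would be late does not hold: the transition state is central.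

The energies remain. Their convention is fixed once: the level is ωB97M-V/def2-TZVP//B3LYP-D3(BJ)/def2-SVP in the gas phase and the energies are given in electronic energy, unless something else is named; a barrier is counted from the minimum at the reactant end of the path. The product minimum is reached with a reaction energy in electronic energy between the minima at the two ends of the path at ωB97M-V/def2-TZVP//B3LYP-D3(BJ)/def2-SVP in the gas phase that comes to 49.6 kcal/mol. For the climb to the saddle point, three functionals were applied to the same structures, and keeping the structures of the saddle point and of the minima on both sides as B3LYP-D3(BJ)/def2-SVP gave them, the barrier in electronic energy above the minimum at the reactant end of the path in the gas phase is 85.0 kcal/mol at B3LYP-D3(BJ)/def2-SVP, 82.4 kcal/mol at M06-2X/def2-TZVP and 80.6 kcal/mol at ωB97M-V/def2-TZVP. Regarding that last value, the blind forecast of 62.0 kcal/mol for the barrier in electronic energy above the minimum at the reactant end of the path at ωB97M-V/def2-TZVP//B3LYP-D3(BJ)/def2-SVP in the gas phase came out 18.6 kcal/mol too low. At this level the saddle point lies further above the product than the forecaster expected, so the reverse step needs more activation than was guessed.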